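Notes to self on one cycloaddition, `N#C[C:4]#[N+:6][O-:2].CO[C:5]1=[CH:1]CCCC1=O>>CO[C@:5]12C(=O)CCC[C@H:1]1[C:4](C#N)=[N:6][O:2]2`. Start with what sits where. In the dipole `N#C[C:4]#[N+:6][O-:2]` a cyano group hangs on C4, and C4 is joined to N6, which carries O2. In the ring ketone `CO[C:5]1=[CH:1]CCCC1=O` the double bond is C1-C5. C5 bears the methoxy group and stands next to the ketone carbon, while C1 bears a hydrogen and a ring methylene. Two bonds form, C4-C1 and O2-C5. The reacting atoms make a ring of five atoms at the transition state, and the product is `CO[C@@]12ON=C(C#N)[C@@H]1CCCC2=O`.

The forecaster reasoned that the methoxy group would make C1 the nucleophilic end of the alkene and that the cyano group would make C4 the electrophilic end of the dipole. It reasoned that the cyano group should therefore ease the climb. Against this, the forecaster argued that C5 would become a carbon with four non-hydrogen neighbours and that the alkene would give up its conjugation with ketone and methoxy oxygen. The two effects were expected roughly to cancel. For the reaction energy, the forecaster thought that trading pi bonds for two sigma bonds should release a lot, and that the lost conjugation and the fused ring system would trim it.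

Convention before any energy: energies are given in electronic energy at ωB97M-V/def2-TZVP//B3LYP-D3(BJ)/def2-SVP in the gas phase, unless something else is named, and a barrier is counted from the separated molecules. For the saddle point I note a barrier of 9.8 kcal/mol in electronic energy above the separated molecules at ωB97M-V/def2-TZVP//B3LYP-D3(BJ)/def2-SVP in the gas phase. The blind forecast of 12.0 kcal/mol for the barrier in electronic energy above the separated molecules at ωB97M-V/def2-TZVP//B3LYP-D3(BJ)/def2-SVP in the gas phase was 2.2 kcal/mol too high. Across the whole step the calculation finds a reaction energy of -52.5 kcal/mol in electronic energy between the separate, relaxed molecules of the two sides at ωB97M-V/def2-TZVP//B3LYP-D3(BJ)/def2-SVP in the gas phase. As for that number, the blind forecast of -40.0 kcal/mol for the reaction energy in electronic energy between the separate, relaxed molecules of the two sides at ωB97M-V/def2-TZVP//B3LYP-D3(BJ)/def2-SVP in the gas phase was 12.5 kcal/mol too high.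

Now the starting point of the count. The two partners form a complex, and from there the same saddle point has a barrier of 11.8 kcal/mol in electronic energy above the complex of the two partners at ωB97M-V/def2-TZVP//B3LYP-D3(BJ)/def2-SVP in the gas phase. At the level of the geometry, counted from the complex of the two partners the barrier in electronic energy at B3LYP-D3(BJ)/def2-SVP in the gas phase is 4.6 kcal/mol higher than counted from the separated molecules. One caution: in a basis of this size each partner borrows the other's basis functions once the two are close, which lowers the complex and the transition state by a few kcal/mol against the separated molecules (basis-set superposition).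

Then the level of theory on fixed geometries: keeping the structures of the saddle point and of the minima on both sides as B3LYP-D3(BJ)/def2-SVP gave them, the barrier in electronic energy above the separated molecules in the gas phase is 4.1 kcal/mol at B3LYP-D3(BJ)/def2-SVP, 2.7 kcal/mol at B3LYP-D3(BJ)/6-31G(d), 7.1 kcal/mol at B3LYP-D3(BJ)/def2-TZVP, 9.7 kcal/mol at M06-2X/6-311+G(d,p) and 9.8 kcal/mol at ωB97M-V/def2-TZVP. The shifts, for later use: set against B3LYP-D3(BJ)/def2-SVP, B3LYP-D3(BJ)/6-31G(d)//B3LYP-D3(BJ)/def2-SVP lowers the barrier, counted from the separated molecules, by 1.4 kcal/mol, both in electronic energy in the gas phase. Next, set against B3LYP-D3(BJ)/def2-SVP, B3LYP-D3(BJ)/def2-TZVP//B3LYP-D3(BJ)/def2-SVP raises the barrier, counted from the separated molecules, by 2.9 kcal/mol, both in electronic energy in the gas phase. Finally, set against B3LYP-D3(BJ)/def2-SVP, M06-2X/6-311+G(d,p)//B3LYP-D3(BJ)/def2-SVP raises the barrier, counted from the separated molecules, by 5.6 kcal/mol, both in electronic energy in the gas phase.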